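The bonds that have to be made and broken stand in the reaction as drawn, `C/[CH:1]=[N:5]\O.[H]/N=[CH:3]\[OH:7]>>[H]/N=[CH:3]\[N:5](O)[CH:1](C)[OH:7]`. N5-C3 forms, C1-O7 forms, C3-O7 breaks, and C1-N5 drops to a single bond. Read from the structures, the oxygen O7 leaves C3, which keeps its double bond to the other nitrogen, and ends up on C1, the carbon carrying the methyl group. N5 retains its hydroxyl group and is joined to both carbons in the product.

At the saddle point the reacting atoms form a ring of four atoms: C1, N5, C3 and O7. That saddle point and the minima on both sides were optimised at B3LYP-D3(BJ)/def2-SVP in the gas phase, and those structures stay in place for every other level discussed: each of these is a single point on them.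

Three questions are open. How high is the barrier at the level of the optimisation? What barrier does each of the other levels give on the same structures? And by how much does each of those barriers differ from the first?

A convention is needed for the answers: unless something else is named, an energy here is an electronic energy at B3LYP-D3(BJ)/def2-SVP in the gas phase, and a barrier is counted from the separated molecules. For the step as drawn, the calculation gives a 59.5 kcal/mol barrier in electronic energy above the separated molecules at B3LYP-D3(BJ)/def2-SVP in the gas phase.

The next level keeps the basis set of the optimisation, and the single point there comes to a 63.9 kcal/mol barrier in electronic energy above the separated molecules at B3LYP/def2-SVP//B3LYP-D3(BJ)/def2-SVP in the gas phase. The two remaining levels share a basis set that the optimisation did not use, and each has a functional of its own. The first of these single points carries a 64.7 kcal/mol barrier in electronic energy above the separated molecules at M06-2X/def2-TZVP//B3LYP-D3(BJ)/def2-SVP in the gas phase. The second carries a 62.8 kcal/mol barrier in electronic energy above the separated molecules at ωB97M-V/def2-TZVP//B3LYP-D3(BJ)/def2-SVP in the gas phase. Each of these figures belongs to its level, and this discussion names none of them as the right one.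

What remains is the size of each difference, taken against the level of the optimisation and in the same order of levels. Going from B3LYP-D3(BJ)/def2-SVP to B3LYP/def2-SVP//B3LYP-D3(BJ)/def2-SVP, in electronic energy in the gas phase, raises the barrier, counted from the separated molecules, by 4.4 kcal/mol. For the next level, going from B3LYP-D3(BJ)/def2-SVP to M06-2X/def2-TZVP//B3LYP-D3(BJ)/def2-SVP, in electronic energy in the gas phase, raises the barrier, counted from the separated molecules, by 5.3 kcal/mol. For the last, going from B3LYP-D3(BJ)/def2-SVP to ωB97M-V/def2-TZVP//B3LYP-D3(BJ)/def2-SVP, in electronic energy in the gas phase, raises the barrier, counted from the separated molecules, by 3.3 kcal/mol.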